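What the forecaster saw first was the step as drawn, `C[C:7](=[O:6])[CH:10]=[C:3]=[O:9].FC[C:2]#[CH:4]>>C[c:7]1[o:6][c:2](CF)[cH:4][c:3](=[O:9])[cH:10]1`. The forecaster reasoned that the central ketene carbon C3 would be the most electrophilic site in the system.

The step drawn here, read from left to right, is a [4+2] cycloaddition of an alpha-oxoketene with an alkyne to a 4H-pyran-4-one. Partner A is `C[C:7](=[O:6])[CH:10]=[C:3]=[O:9]`, which bears C3, O6, C7, O9 and C10, and partner B is `[CH:4]#[C:2]CF`, which bears C2 and C4.

Reading the drawing: O6 is the carbonyl oxygen on C7, and C7 also carries the methyl group. C10 links C7 to the ketene carbon C3, which carries O9. In partner B, C2 carries the fluoromethyl group and C4 carries the terminal hydrogen, with a triple bond between them. Two bonds form, O6-C2 and C3-C4. The product is drawn with a six-membered ring.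

The forecaster thought that C4 would be the more nucleophilic end of the triple bond, since the fluoromethyl group on C2 should withdraw density. It reasoned that C3-C4 would be the bond well on its way at the transition state. The forecaster argued that O6-C2 would trail clearly, since a neutral carbonyl oxygen would be adding to a carbon made slightly poor in electrons by that group. The forecaster expected the nearly linear ketene fragment to bend considerably, and it expected the alkyne to start bending too. Both motions should cost energy, though the forecaster thought the in-plane orbital of the ketene would make the approach geometrically easy. It judged an alkyne a poorer partner than an alkene, on the mistaken premise that the forming ring should gain less from the loss of its pi bond, when in fact addition to an alkyne generally releases more energy. It thought the stabilization of the ring would arrive only after the transition state. The forecaster also reasoned that the binding of the weak complex would be lost on the way up. From these costs the forecaster inferred one figure for the barrier and one length for each forming bond. It concluded that the transition state would be asynchronous but central in its overall progress.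

Now to the calculation, geometry to begin with. The path runs in one stage. What sits at the top of that path? The optimised saddle point has C3-C4 at 2.05 Å at the transition state. The forecast of 2.15 Å for C3-C4 is 0.10 Å longer than the calculated value and counts as a hit. The other forming bond appears in the same structure as O6-C2 at 2.22 Å. The forecast of 2.50 Å for O6-C2 is 0.28 Å longer than the calculated value. For scale, the path ends with C3-C4 at 1.47 Å at the product end of the path and O6-C2 at 1.36 Å.

How far have the two bonds come at the saddle point? Charges are IAO charges and bond orders are Wiberg bond orders in the IAO basis, at B3LYP-D3(BJ)/def2-SVP. C3-C4 stands at 32% of its change in bond order at the transition state, and O6-C2 stands at 16% of its change in bond order. On average the two forming bonds stand at 24% of their change in bond order, and the computed path has a synchronicity of 0.65 at the transition state. The blind forecast that the transition state would be central does not hold: the transition state is early. The same structure also has a C2-C4 bond order of 2.47 at the transition state and a C7-C10 bond order of 1.23. On charge, partner B has given up 0.14 e of charge at the transition state, and partner A has taken up 0.14 e of charge at the transition state.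

What does it cost to reach that structure? Energies are given in electronic energy at ωB97M-V/def2-TZVP//B3LYP-D3(BJ)/def2-SVP in the gas phase, unless something else is named, and a barrier is counted from the complex of the two partners. The 17.7 kcal/mol of electronic energy to distort partner A, the 9.1 kcal/mol of electronic energy to distort partner B and the electronic interaction energy of -14.6 kcal/mol between them add up to the barrier of 12.2 kcal/mol in electronic energy above the separated molecules at B3LYP-D3(BJ)/def2-SVP in the gas phase. The electronic distortion energy of partner B at B3LYP-D3(BJ)/def2-SVP in the gas phase, 9.1 kcal/mol, is smaller than that of partner A, 17.7 kcal/mol. Counted from the complex, the calculation has a barrier of 18.6 kcal/mol in electronic energy above the complex of the two partners at B3LYP-D3(BJ)/def2-SVP in the gas phase. One caution: in a basis of this size each partner borrows the other's basis functions once the two are close, which lowers the complex and the transition state by a few kcal/mol against the separated molecules (basis-set superposition). Two continuum models are worth noting down here. Going from the gas phase to a conductor-like polarizable continuum model of toluene at B3LYP-D3(BJ)/def2-SVP, in electronic energy, raises the barrier, counted from the separated molecules, by 2.2 kcal/mol. Going from the gas phase to a conductor-like polarizable continuum model of acetonitrile at B3LYP-D3(BJ)/def2-SVP, in electronic energy, raises the barrier, counted from the separated molecules, by 4.0 kcal/mol.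

Between the two ends of the path the calculation has a -54.4 kcal/mol reaction energy in electronic energy between the minima at the two ends of the path at ωB97M-V/def2-TZVP//B3LYP-D3(BJ)/def2-SVP in the gas phase.

And how high is the climb from the complex with the larger basis? The calculation gives a barrier of 25.3 kcal/mol in electronic energy above the complex of the two partners at ωB97M-V/def2-TZVP//B3LYP-D3(BJ)/def2-SVP in the gas phase. The blind forecast of 26.0 kcal/mol for the barrier in electronic energy above the complex of the two partners at ωB97M-V/def2-TZVP//B3LYP-D3(BJ)/def2-SVP in the gas phase lies 0.7 kcal/mol over the calculated value and counts as a hit.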